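What happens to the bonds in `COC(=O)C[C:8]1=[CH:2][C@H:1]([B:6](C)C)[CH:4]=[CH:9]1>>COC(=O)C[C:8]1=[CH:9][C@@H:4]([B:6](C)C)[CH:1]=[CH:2]1`, and how high is the barrier for it?

The bond B6-C4 has to be made and the bond B6-C1 has to be broken. As drawn, from left to right, this step is a [1,5]-sigmatropic shift of a boryl group around a cyclopentadiene ring. The two sides of this step are mirror images of one molecule, which a drawing without stereo marks does not show: the step is degenerate. The reactant has a ring of five carbons, C1, C2, C8, C9 and C4, with double bonds drawn between C2 and C8 and between C4 and C9. C1 is the saturated ring carbon: it bears a hydrogen and the boron B6, which carries two methyl groups. C2 and C4 are the ring neighbours of C1, and each of them bears a hydrogen, as does C9. C8 bears the side chain, a methylene group joined to a methyl ester group. In the product, C4 is the saturated ring carbon, bearing B6 and its hydrogen; C1-C2 and C9-C8 rise to double bonds, and C4-C9 and C8-C2 drop to single bonds.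

Electronic energies in the gas phase, barriers from the reactant at its lowest located minimum; both levels on geometries from B3LYP-D3(BJ)/def2-SVP. At B3LYP-D3(BJ)/def2-SVP this step's barrier is 4.7 kcal/mol, at B3LYP-D3(BJ)/def2-TZVP 5.5 kcal/mol: a move by +0.8 kcal/mol. The median move among 92 steps of its class computed alike is +0.8 kcal/mol; eight of ten of those steps lie between +0.3 kcal/mol and +1.5 kcal/mol: this step lies inside that span. For a next step computed alike expect the barrier at B3LYP-D3(BJ)/def2-TZVP within 0.7 kcal/mol of its barrier at B3LYP-D3(BJ)/def2-SVP plus the class's median: it held in eight of ten or more of these steps. This step's own barriers, 4.7 kcal/mol at B3LYP-D3(BJ)/def2-SVP and 5.5 kcal/mol at B3LYP-D3(BJ)/def2-TZVP, differ by 0.8 kcal/mol; the class's median added gives a sum of 5.5 kcal/mol, 0.0 kcal/mol away: within the allowance. This step does not belong to the 92 steps counted.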